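On first sight of the structures, the forecaster thought of a thermal electrocyclic ring opening of a cyclobutene. The reactant `C[C:8]1=[CH:5][CH2:1][C@@H:3]1C` is a four-membered ring of C8, C5, C1 and C3, with a double bond between C8 and C5 and a methyl group on each of C8 and C3. The reaction `C[C:8]1=[CH:5][CH2:1][C@@H:3]1C>>C/[C:8]([CH:5]=[CH2:1])=[CH:3]\C` opens this ring to the diene `[CH2:1]=[CH:5]/[C:8](C)=[CH:3]/C`. The ring bond C1-C3 breaks, C1-C5 and C8-C3 each rise to a double bond, and C5-C8 drops to a single bond.

The forecaster pictured the termini C1 and C3 rotating in the same sense as the bond stretched. The forecaster inferred from the drawn product that the methyl on C3 would rotate outward, away from the ring. Outward rotation of an alkyl group was thought to be the comfortable direction, and the forecaster expected it to bring the barrier slightly below that of the unsubstituted parent. The methyl on C8 was thought to have a small effect on the barrier itself. The forecaster argued that a strong sigma bond would have to be partly broken before the gain in conjugation could pay the cost back, and it expected a barrier a little below the parent's. At the transition state the breaking bond should be stretched beyond a single bond yet remain short of the open diene, with the termini partly twisted. The forecaster reasoned that the opening would be exothermic, so the transition state should not be late. The forecaster judged that the long stretch of the bond would make it central and not early.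

The calculation can now be taken item by item, starting from the shape of the path. In the calculation, the path has a single stage, with the saddle point carrying a single imaginary frequency of 605i cm-1. The breaking bond comes next. The optimised structures have C1-C3 measuring 1.57 Å at the reactant end of the path and C1-C3 measuring 2.16 Å at the transition state. The forecast of 2.12 Å for C1-C3 is 0.04 Å shorter than the calculated value and counts as a hit.

Energies enter at this point. For all that follows, the level is ωB97M-V/def2-TZVP//B3LYP-D3(BJ)/def2-SVP in the gas phase and the energies are given in electronic energy, unless something else is named; a barrier is counted from the minimum at the reactant end of the path. The climb to the saddle point has been evaluated with several methods on one set of structures. Keeping the structures of the saddle point and of the minima on both sides as B3LYP-D3(BJ)/def2-SVP gave them, the barrier in electronic energy above the minimum at the reactant end of the path in the gas phase is 34.8 kcal/mol at B3LYP-D3(BJ)/def2-SVP, 34.9 kcal/mol at B3LYP-D3(BJ)/6-31G(d), 36.9 kcal/mol at M06-2X/def2-TZVP, 38.5 kcal/mol at ωB97X-D/6-311+G(d,p) and 37.1 kcal/mol at ωB97M-V/def2-TZVP. For the barrier, the blind forecast of 33.0 kcal/mol for the barrier in electronic energy above the minimum at the reactant end of the path at ωB97M-V/def2-TZVP//B3LYP-D3(BJ)/def2-SVP in the gas phase lies 4.1 kcal/mol under the calculated value. The opening of the ring to `C=C/C(C)=C/C` comes with a reaction energy of -4.1 kcal/mol in electronic energy between the minima at the two ends of the path at ωB97M-V/def2-TZVP//B3LYP-D3(BJ)/def2-SVP in the gas phase.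

The electronic structure of the saddle point remains to be described. Here, by bond order is meant the Wiberg bond order in the IAO basis, by charge the IAO charge, at B3LYP-D3(BJ)/def2-SVP. The terminus C1 carries -0.24 e on C1 at the reactant end of the path and -0.27 e on C1 at the transition state. Its partner C3 carries -0.09 e on C3 at the reactant end of the path and -0.10 e on C3 at the transition state. Among the bonds, the calculation assigns a C1-C3 bond order of 0.60 and a C1-C5 bond order of 1.38. The remaining pair has a C8-C3 bond order of 1.31 and a C5-C8 bond order of 1.55. Along the breaking bond, C1-C3 has covered 42% of the way to its product bond order. Turning to the position of the saddle point on the path, the blind forecast that the transition state would be central holds: this is a central transition state.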